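A: What changes in this step, bond by bond, and how far does its barrier depend on the calculation behind it?

B: Begin with the groups at the reacting atoms, as the step draws them: `[OH+]=C([C:9](F)=[CH2:4])[C:8](F)=[CH2:5]>>OC1=[C:8](F)[CH2:5][CH2:4][C+:9]1F`. The step drawn here, read from left to right, is a Nazarov cyclisation.

The reactant is an open chain of five carbons with a positive charge, as drawn, on oxygen. That oxygen carries a hydrogen and is double-bonded to the central carbon of the chain, so the molecule is a protonated ketone. On one side of the central carbon stands C9, which carries a fluorine and is double-bonded to the methylene carbon C4. On the other side stands C8, which carries a fluorine and is double-bonded to the methylene carbon C5. Neither C4 nor C5 carries a fluorine: each has two hydrogens. These two methylene carbons are the ends of the chain, and the reactant has no bond between them.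

Now the changes. C4-C5 forms, and it is the one new bond of the step. C4-C9 drops to a single bond. C8-C5 drops to a single bond. Both fluorines stay on their carbons, and no bond is lost outright.

What is new in the product is a five-membered carbon ring. Its double bond lies between C8, with its fluorine, and the carbon that now bears a neutral hydroxy group. The formal positive charge stands on C9, beside its fluorine.

Both barriers are electronic energies in the gas phase, counted from the reactant at its lowest located minimum, on geometries from B3LYP-D3(BJ)/def2-SVP.

At B3LYP-D3(BJ)/def2-SVP this step's barrier is 21.6 kcal/mol, at B3LYP-D3(BJ)/def2-TZVP 19.8 kcal/mol: a move by -1.8 kcal/mol.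

Its class, 130 steps computed alike, has a median of -0.4 kcal/mol for that change, with eight of ten from -1.5 kcal/mol to +0.2 kcal/mol: this step lies under the lower end of that span.

Between B3LYP-D3(BJ)/def2-SVP and B3LYP-D3(BJ)/def2-TZVP the class's median move is small, -0.4 kcal/mol: on a next step of this class computed alike it is the allowance that counts: 1.1 kcal/mol around the barrier at B3LYP-D3(BJ)/def2-SVP with the median added, as in eight of ten or more of these steps.

For this step the sum did not come within the allowance: 21.2 kcal/mol, 1.4 kcal/mol from its barrier at B3LYP-D3(BJ)/def2-TZVP; taken as it is, the barrier at B3LYP-D3(BJ)/def2-SVP misses that at B3LYP-D3(BJ)/def2-TZVP by 1.8 kcal/mol; this step is itself among the 130 steps counted.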